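The ring of atoms in which the bonds change has five members at the saddle point of `C1CC[CH:7]=[N+:3]([O-:8])C1.C[N:5]=[CH2:1]>>C[N:5]1[C@@H:7]2CCCC[N:3]2[O:8][CH2:1]1`: C7, N3, O8, C1 and N5. As drawn, from left to right, this step is a 1,3-dipolar cycloaddition of a nitrone to an imine. The nitrone `[O-:8][N+:3]1=[CH:7]CCCC1` is a six-membered ring of N3, C7 and four methylene groups. N3 carries a formal positive charge, the oxygen O8 on it carries a formal negative charge, and C7, which bears one hydrogen, is double-bonded to N3. The imine `[CH2:1]=[N:5]C` has a methylene end, C1, double-bonded to N5, and N5 bears a methyl group. Two bonds form: C7-N5 joins the nitrone carbon to the imine nitrogen, and O8-C1 joins the nitrone oxygen to the methylene end. C7-N3 drops to a single bond, and N5-C1 drops to a single bond. The product `C[N:5]1[CH2:1][O:8][N:3]2CCCC[C@@H:7]12` has a new five-membered ring that shares C7-N3 with the six-membered ring. Its formal charges are gone, and C7 is now a stereocentre bearing N5, N3, a ring carbon and its hydrogen. One level throughout, B3LYP-D3(BJ)/def2-SVP, geometries and harmonic frequencies included; 298.15 K, ideal gases at 1 atm each; in this class two molecules meet at the saddle point; each barrier is taken from the separated molecules. A free energy of activation holds more than the electronic barrier: the changes in zero-point energy and thermal enthalpy, and the entropy change times minus the temperature. A correction of +15.2 kcal/mol leads from this step's barrier of 3.8 kcal/mol in electronic energy to 19.0 kcal/mol in free energy. Taken alone the entropy term amounts to +13.9 kcal/mol; joining two freely moving molecules into one unit at the saddle point trades translation and rotation for vibration. Counted over 64 of the class's steps, the correction has a median of +15.0 kcal/mol; the middle four fifths reach from +14.4 kcal/mol to +15.8 kcal/mol; the step told here lies inside that range. An estimate for a further step of the class: its electronic barrier and 15.0 kcal/mol on top, give or take 0.8 kcal/mol; at least four counted steps in five bear that out. Checked on this step itself: 18.8 kcal/mol from the rule, 19.0 kcal/mol from the calculation, a distance of 0.2 kcal/mol, inside the margin.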